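`C/[N+:4]([O-:8])=[CH:9]/C1CC1.C1[CH:5]=[CH:3]1>>C[N:4]1[O:8][C@@H:3]2C[C@@H:5]2[C@H:9]1C1CC1`

`CC(=O)/[CH:9]=[N+:4](/C)[O-:8].C1[CH:5]=[CH:3]1>>CC(=O)[C@H:9]1[N:4](C)[O:8][C@@H:3]2C[C@H:5]12`

Each of the two reactions drawn here, read from left to right, is a 1,3-dipolar cycloaddition of a nitrone to an alkene.

One group is swapped between the two: on C9 of the nitrone, the cyclopropyl member has a cyclopropyl ring and the acetyl member has an acetyl group, joined through its carbonyl carbon. Everything else in the drawings is shared. In the nitrone, C9 carries that group and one hydrogen and is double-bonded to N4. N4 has a methyl group and the positive charge, and O8 on N4 has the negative charge. The partner in both members is cyclopropene, a three-membered ring made of a methylene group and the double bond C5-C3. In both members C9-C5 forms and O8-C3 forms: these two new bonds tie the ends of the nitrone to the two alkene carbons. C9-N4 drops to a single bond, and C5-C3 drops to a single bond. No bond breaks as drawn. The swapped group stands directly on C9, an atom that takes one of the new bonds. Each product has a five-membered ring of N4, O8, C3, C5 and C9, fused to the three-membered ring through C3 and C5. Neither N4 nor O8 has a formal charge there, and C9 still holds the cyclopropyl or acetyl group.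

No structure is optimised anew in the solvent model: the geometries are the gas-phase ones; no lower barrier is named where the two lie within 1.0 kcal/mol; either member's barrier starts from the separated molecules; electronic energy and the level B3LYP-D3(BJ)/def2-SVP hold for every barrier here.

In the gas phase the barrier is 3.7 kcal/mol for the cyclopropyl member and 2.3 kcal/mol for the acetyl member; the gap is 1.4 kcal/mol, and the lower barrier is the acetyl member's.

The cyclopropyl member comes to a barrier of 5.2 kcal/mol in a conductor-like polarizable continuum model of toluene, the acetyl member to one of 3.5 kcal/mol; the gap is 1.7 kcal/mol, and the lower barrier is the acetyl member's.

Between the gas phase and the conductor-like model of toluene the two barriers move by +1.5 kcal/mol (the cyclopropyl member) and +1.2 kcal/mol (the acetyl member); taken as the acetyl member's barrier less the cyclopropyl member's, the gap is -1.4 kcal/mol in the gas phase and -1.7 kcal/mol in the conductor-like model of toluene, a move of 0.3 kcal/mol.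

Over 161 counted pairs, made of 208 reactions of this class, the same change of medium moves a barrier by 1.5 kcal/mol in the median and a pair's gap by 0.2 kcal/mol, sizes without sign; eight of ten gaps move by 0.5 kcal/mol or less; among the 97 pairs with a called gap in the gas phase the order is the same in the conductor-like model of toluene for 87, the other way round for none and too close to call for 10; this pair is one of those counted.

With a further pair of the class in view, the gap in the conductor-like model of toluene is usually found within 0.5 kcal/mol of the gap in the gas phase; the barriers themselves move at least twice as far: 1.5 kcal/mol in the median against 0.2 kcal/mol; these numbers are on the change of medium alone, not on how true the continuum model is.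

The gap of this pair moves by 0.3 kcal/mol, which lies within the 0.5 kcal/mol of eight in ten; and the order stands: the lower barrier is the acetyl member's in the gas phase and in the conductor-like model of toluene.

How often such an estimate holds was counted on some computed cases of the class; for further cases it may hold less often.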